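`O=[S:6]1(=O)[CH2:2][C:3](Cl)=[C:8](C2CCC2)[CH2:9]1`

A chlorine atom sits on C3 and a cyclobutyl group on C8, the two carbons of the ring double bond, in the reaction as drawn: `O=[S:6]1(=O)[CH2:2][C:3](Cl)=[C:8](C2CCC2)[CH2:9]1>>O=[S:6]=O.Cl[C:3](=[CH2:2])[C:8](C1CCC1)=[CH2:9]`. As drawn, from left to right, this step is a cheletropic loss of sulfur dioxide from a 3-sulfolene to a diene.

What is the reactant, atom by atom? It holds a five-membered ring made of one sulfur and four carbons. S6 bears two oxygens, each double-bonded to it, and is also bonded to C2 and to C9. These two are methylene carbons with two hydrogens each, and neither bears a substituent. C2 is bonded to C3, C9 is bonded to C8, and C3 and C8 are joined by the double bond of the ring. Each of the five ring atoms has a part in a bond that changes.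

Which bonds break, and which form? C2-S6 breaks and C9-S6 breaks, in the same step. Both are bonds from S6 to a methylene carbon. S6 leaves with its two oxygens as `O=S=O`. Between atoms that were apart in the reactant, no new bond forms. One molecule gives two.

What becomes of the carbons left behind? C2-C3 rises to a double bond. C8-C9 rises to a double bond. C3-C8 drops to a single bond. The five-membered ring is gone, and C2, C3, C8 and C9 make up an open chain of four carbons, the diene `[CH2:2]=[C:3](Cl)[C:8](=[CH2:9])C1CCC1`. C2 and C9 are its methylene ends, and each keeps both of its hydrogens.

Where do the two groups end up? The chlorine stays on C3 and the cyclobutyl group stays on C8, so they stand on the two inner carbons of the diene, the pair joined by C3-C8. The carbon-chlorine bond is outside the list of bonds that change, and so is the bond that ties the cyclobutyl group to the chain. The cyclobutyl ring stays as it is from one side of the reaction to the other.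

How do the two sides of the five-membered ring differ? C2 stands next to C3, which bears the chlorine. C9 stands next to C8, which bears the cyclobutyl group. The breaking bonds C2-S6 and C9-S6 therefore have different neighbours.

How far a bond has come means the share that it has made of its change in Wiberg bond order between the path's two ends; energies are electronic, at B3LYP-D3(BJ)/def2-SVP, in the gas phase, counted from the minimum at the reactant end of the path. The step has a barrier of 20.0 kcal/mol and a reaction energy of +0.3 kcal/mol. The saddle point has C2-S6 at 2.41 Å (bond order 0.30) and C9-S6 at 2.20 Å (bond order 0.41). On the mean the two breaking bonds have come 54% of their way at the saddle point; the 408 steps of its class computed alike show a median of 54%, eight of ten between 50% and 58%: this step lies inside that span. Of these steps the half with a reaction energy of +1.1 kcal/mol or under has its saddle points at a median of 54%, the other half at 55%: within a point of each other: in this class the two halves do not part; this step is of the half with the lower reaction energies. Three classes, computed alike and ordered by their median reaction energies, each with that median and, behind it, the median of how far the bonds have come at its saddle points: a 1,3-dipolar cycloaddition of a nitrile imine to an alkene, 273 steps: -56.0 kcal/mol, 23%; a rearrangement of an isocyanide to a nitrile, 195 steps: -19.3 kcal/mol, 61%; this step's class, 408 steps: +1.1 kcal/mol, 54%. A next step of this step's class has 4 points to allow for around the class's median: eight of ten or more of its steps keep within that. The def2-SVP basis is too small for the bonds of oxidised sulfur. On the same geometries the more reliable ωB97M-V/def2-TZVP gives this step a barrier of 35.1 kcal/mol and a reaction energy of +13.5 kcal/mol. At ωB97M-V/def2-TZVP the median reaction energy for this step's class would be about +14 kcal/mol in place of +1.1 kcal/mol.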